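`C[C:1](=[CH2:9])[CH-:4][N+:5]#[C:3]c1ccccc1F`

As drawn, an ortho-fluorophenyl ring sits on C3, and a methyl group sits on C1, the carbon next to the methylene end C9: `C[C:1](=[CH2:9])[CH-:4][N+:5]#[C:3]c1ccccc1F>>C[C:1]1=[CH:4][N:5]=[C:3](c2ccccc2F)[CH2:9]1`. As drawn, from left to right, this step is a 1,5-electrocyclisation of a C-vinyl nitrile ylide. The reactant is an open chain of five heavy atoms in the sequence C3, N5, C4, C1, C9. C3 is triply bonded to N5, which carries the formal positive charge. N5 is bonded to C4, a carbon with one hydrogen and the formal negative charge. C4 is joined to C1, and C1 is double-bonded to C9. The chain ends, C3 and C9, are the atoms that link up. C3-C9 forms, and this new bond closes a five-membered ring. C1-C9 drops to a single bond, and C4-C1 rises to a double bond. Both formal charges are gone in the product, where a double bond joins C3 to N5. C3 now bears the fluorophenyl ring, N5 and C9, and the ring methylene C9 links C3 to C1. On geometries from B3LYP-D3(BJ)/def2-SVP throughout: electronic energies in the gas phase, with barriers from the reactant at its lowest located minimum. This step's barrier is 14.7 kcal/mol at M06-2X/def2-TZVP and 11.8 kcal/mol at ωB97M-V/def2-TZVP: it moves by -2.9 kcal/mol. Of its class 145 steps are computed alike: for them that move has a median of -3.0 kcal/mol, and eight of ten lie between -3.4 kcal/mol and -2.6 kcal/mol: this step lies inside that span. The rule to carry over to a next step of this class computed alike: barrier at M06-2X/def2-TZVP plus the class's median gives the barrier at ωB97M-V/def2-TZVP, within 0.4 kcal/mol for eight of ten or more of the steps counted. Left as they are, this step's two barriers are 2.9 kcal/mol apart; the class's median added gives a sum of 11.7 kcal/mol, 0.1 kcal/mol away: within the allowance. This step is itself among the 145 steps counted.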